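The bonds to make and break can be read straight off the drawn reaction: `c1cc([C:6](CCC/[CH:5]=[CH:4]/[CH:9]=[CH2:3])=[CH2:1])co1>>c1cc([C@@:6]23CCC[C@@H:5]2[CH:4]=[CH:9][CH2:3][CH2:1]3)co1`. The step drawn here, read from left to right, is an intramolecular Diels-Alder reaction. C3-C1 and C5-C6 are the two bonds to make, and both are new on the product side. Nothing is cut outright; C3-C9, C4-C5 and C1-C6 each drop to a single bond, and C9-C4 rises to a double bond. The reactant is one open chain that carries both partners. C3, C9, C4 and C5 make up the diene, with C3 a methylene end and C5 bearing one hydrogen and the tether; the tether and C9 lie on opposite sides of the C4-C5 double bond. The other partner is the C1-C6 double bond: C1 is a methylene end, and C6 bears a furan ring and the tether. Three methylene groups form that tether, running from C6 to C5. The product has two fused carbocycles, a six-membered ring and a five-membered ring that share one bond. That shared bond is C5-C6, and C9-C4 is the one double bond in the six-membered ring. C6 now has four carbon neighbours, and C5 has three plus one hydrogen; both are drawn with a fixed configuration. C3 and C1 are two linked methylene groups. The energies are electronic, in the gas phase; both levels are run on one set of geometries, from B3LYP-D3(BJ)/def2-SVP; by reaction energy is meant the difference between the reactant and the product, each at its lowest located minimum. From B3LYP-D3(BJ)/def2-SVP to ωB97M-V/def2-TZVP this step's reaction energy goes from -30.6 kcal/mol to -35.1 kcal/mol; the shift is -4.5 kcal/mol. Among the 360 steps counted for this class, the median shift is -3.7 kcal/mol and eight of ten fall between -4.9 kcal/mol and -2.0 kcal/mol; among those counted, this step lies inside that span. As to a further step of the class, take 3.7 kcal/mol off its reaction energy at B3LYP-D3(BJ)/def2-SVP to estimate the one at ωB97M-V/def2-TZVP, allowing 1.7 kcal/mol, as far as that span reaches from the median; the margin is on the shift between the two levels alone, not on how accurate either level is. This step by the rule: -30.6 kcal/mol less 3.7 kcal/mol comes to -34.3 kcal/mol; the calculation at ωB97M-V/def2-TZVP has -35.1 kcal/mol; the two values lie 0.8 kcal/mol apart, inside the margin.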